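`CO[C:6](=O)[C@@:1]1(C)[CH:9]=[CH:3][C:2](c2ccc(F)cc2)=[CH:4]1`

A: C1 carries a methyl group and the ester group, whose carbonyl carbon is C6. Its ring neighbour C9 carries a hydrogen, and the fluorophenyl group stands on C2. Here is the step as drawn: `CO[C:6](=O)[C@@:1]1(C)[CH:9]=[CH:3][C:2](c2ccc(F)cc2)=[CH:4]1>>CO[C:6](=O)[C@@H:9]1[C:1](C)=[CH:4][C:2](c2ccc(F)cc2)=[CH:3]1`

B: Both sides hold a five-membered carbon ring. What changes between them?

A: As drawn, from left to right, this step is a [1,5]-sigmatropic shift of an acyl group around a cyclopentadiene ring.

B: Which bonds does that touch?

A: C6-C1 breaks and C6-C9 forms. C1-C4 rises to a double bond, and C3-C2 rises to a double bond. C9-C3 drops to a single bond, and C2-C4 drops to a single bond. On the product side, C1 is an alkene carbon with its methyl group, and C9 is the saturated carbon with a hydrogen and the ester group.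

B: From the structures alone, how high should the barrier be?

A: The forecaster reasoned that the carbonyl carbon could accept electron density from the diene. It expected ester groups to migrate far more easily than hydrogen or alkyl groups, but was mistaken about hydrogen, which usually migrates more easily than an ester group in such shifts. It thought the fluorophenyl group would stabilise the delocalised transition state. The forecaster expected a barrier below that of a hydrogen migration.

B: And the energy of the whole step?

A: The forecaster reasoned that the product would trade a quaternary carbon for a tertiary one. It expected a gain from placing the methyl group on a double bond. The step should then run downhill.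

B: Now the calculation. Where does the count begin?

A: The convention first: what follows is electronic energy at ωB97M-V/def2-TZVP on geometries from B3LYP-D3(BJ)/def2-SVP in the gas phase wherever nothing else is named, with each barrier counted from the reactant at its lowest located minimum. The saddle point comes with a 30.9 kcal/mol barrier in electronic energy above the reactant at its lowest located minimum at ωB97M-V/def2-TZVP//B3LYP-D3(BJ)/def2-SVP in the gas phase. On the height of that saddle point, the blind forecast of 24.0 kcal/mol for the barrier in electronic energy above the reactant at its lowest located minimum at ωB97M-V/def2-TZVP//B3LYP-D3(BJ)/def2-SVP in the gas phase lies 6.9 kcal/mol under the calculated value.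

B: Can the count start elsewhere?

A: The minimum at the reactant end of the path is a starting point of its own. From there the calculation has a 30.8 kcal/mol barrier in electronic energy above the minimum at the reactant end of the path at ωB97M-V/def2-TZVP//B3LYP-D3(BJ)/def2-SVP in the gas phase.

B: What do other levels give on the same geometries?

A: Keeping the structures of the saddle point and of the minima on both sides as B3LYP-D3(BJ)/def2-SVP gave them, the barrier in electronic energy above the reactant at its lowest located minimum in the gas phase is 28.4 kcal/mol at B3LYP-D3(BJ)/def2-SVP, 28.6 kcal/mol at B3LYP-D3(BJ)/6-31G(d), 29.2 kcal/mol at B3LYP-D3(BJ)/def2-TZVP, 30.6 kcal/mol at ωB97X-D/6-311+G(d,p) and 30.9 kcal/mol at ωB97M-V/def2-TZVP.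

B: And each one set against the level of the geometries?

A: In electronic energy in the gas phase, the change from B3LYP-D3(BJ)/def2-SVP to B3LYP-D3(BJ)/6-31G(d)//B3LYP-D3(BJ)/def2-SVP moves the barrier, counted from the reactant at its lowest located minimum, by 0.2 kcal/mol, which counts as about the same. In electronic energy in the gas phase, the change from B3LYP-D3(BJ)/def2-SVP to B3LYP-D3(BJ)/def2-TZVP//B3LYP-D3(BJ)/def2-SVP moves the barrier, counted from the reactant at its lowest located minimum, by 0.8 kcal/mol, which counts as about the same. In electronic energy in the gas phase, the change from B3LYP-D3(BJ)/def2-SVP to ωB97X-D/6-311+G(d,p)//B3LYP-D3(BJ)/def2-SVP raises the barrier, counted from the reactant at its lowest located minimum, by 2.2 kcal/mol.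

B: What happens once a polar continuum surrounds the molecule?

A: Going from the gas phase to a conductor-like polarizable continuum model of acetonitrile at B3LYP-D3(BJ)/def2-SVP, in electronic energy, moves the barrier, counted from the reactant at its lowest located minimum, by 0.4 kcal/mol, which counts as about the same. Going from the gas phase to the SMD (solvation model based on density) continuum model of acetonitrile at B3LYP-D3(BJ)/def2-SVP, in electronic energy, moves the barrier, counted from the reactant at its lowest located minimum, by 0.5 kcal/mol, which counts as about the same.

B: And the other solvent?

A: Going from the gas phase to a conductor-like polarizable continuum model of toluene at B3LYP-D3(BJ)/def2-SVP, in electronic energy, moves the barrier, counted from the reactant at its lowest located minimum, by 0.2 kcal/mol, which counts as about the same. Going from the gas phase to the SMD (solvation model based on density) continuum model of toluene at B3LYP-D3(BJ)/def2-SVP, in electronic energy, moves the barrier, counted from the reactant at its lowest located minimum, by 0.3 kcal/mol, which counts as about the same.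

B: Where does the step lead?

A: The path closes with a reaction energy of -2.7 kcal/mol in electronic energy between the minima at the two ends of the path at ωB97M-V/def2-TZVP//B3LYP-D3(BJ)/def2-SVP in the gas phase. The calculation also has a reaction energy of -3.7 kcal/mol in electronic energy between the minima at the two ends of the path at B3LYP-D3(BJ)/def2-SVP in the gas phase. It further holds a reaction energy of -3.3 kcal/mol in electronic energy between the separate, relaxed molecules of the two sides at ωB97M-V/def2-TZVP//B3LYP-D3(BJ)/def2-SVP in the gas phase. The blind forecast of -4.0 kcal/mol for the reaction energy in electronic energy between the separate, relaxed molecules of the two sides at ωB97M-V/def2-TZVP//B3LYP-D3(BJ)/def2-SVP in the gas phase lies 0.7 kcal/mol under the calculated value and counts as a hit.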